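`CC(=O)OC[C:6]1=[N:8][C@H:3](C)[CH2:9]1>>CC(=O)OC[C:6](/[N:8]=[CH:3]/C)=[CH2:9]`

`C[C@@H:3]1[CH2:9][C:6](c2c(F)c(F)c(F)c(F)c2F)=[N:8]1>>C/[CH:3]=[N:8]/[C:6](c1c(F)c(F)c(F)c(F)c1F)=[CH2:9]`

As drawn, from left to right, either reaction is a four-electron ring opening of a 1-azetine.

The acetoxymethyl member and the pentafluorophenyl member differ in one thing: the group on C6. In the acetoxymethyl member, C6 carries a methylene whose oxygen is tied to an acetyl, an acetate ester on a one-carbon tether. In the pentafluorophenyl member, C6 carries a benzene ring directly, with fluorine on each of its five free carbons. The rest is common to both.

Each molecule is a four-membered ring of three carbons and one nitrogen. The ring runs C6, N8, C3, C9: C6 and N8 share the ring's double bond, C3 is a stereocentre with a methyl group and a hydrogen, and C9 is a plain methylene joining C3 back to C6.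

The reaction breaks one bond, C3-C9, and the ring opens. C9-C6 rises to a double bond, N8-C3 rises to a double bond, and C6-N8 drops to a single bond. The changed group sits directly on C6, which keeps both its ring neighbours, N8 and C9, and stands next to C9, one end of the bond that breaks. The methyl group sits on C3, the other end of that bond.

Each product is an open chain: C9 is a terminal methylene double-bonded to C6, C6 is single-bonded to N8, and N8 is double-bonded to C3, which still carries its methyl group and hydrogen. The group on C6 is drawn unchanged in each product.

For either member a barrier is the height above the reactant at its lowest located minimum; every barrier below is computed at B3LYP-D3(BJ)/def2-SVP in the gas phase; each structure is optimised at B3LYP-D3(BJ)/def2-SVP, and the harmonic frequencies are computed on it at the same level; which barrier is the lower is said only for gaps over 1.0 kcal/mol; a free energy here means 298.15 K and an ideal gas at 1 atm for every molecule.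

The acetoxymethyl member comes to a barrier of 31.6 kcal/mol in electronic energy, the pentafluorophenyl member to one of 32.6 kcal/mol: 1.0 kcal/mol apart, and so too close to call.

In free energy the calculation gives 29.0 kcal/mol for the acetoxymethyl member and 30.2 kcal/mol for the pentafluorophenyl member; the acetoxymethyl member's is the lower by 1.2 kcal/mol.

Between electronic energy and free energy the two barriers move by -2.6 kcal/mol (the acetoxymethyl member) and -2.4 kcal/mol (the pentafluorophenyl member); with its sign, as the pentafluorophenyl member's barrier less the acetoxymethyl member's, the gap reads +1.0 kcal/mol and then +1.2 kcal/mol: a move of 0.2 kcal/mol.

Taking the counted pairs of the class together, 399 pairs of 336 reactions, barriers move by 1.6 kcal/mol in the median, gaps by 0.3 kcal/mol, each taken without its sign; in eight of ten pairs the gap moves by 0.7 kcal/mol at most; where the gap is called in electronic energy, in 266 pairs, the order holds in free energy in 251, turns in none and is too close to call in 15; this pair is one of those counted.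

When a further pair of the class is taken up, the gap in free energy is usually found within 0.7 kcal/mol of the gap in electronic energy; a single barrier is another matter: its median move, 1.6 kcal/mol, is at least twice the gap's, 0.3 kcal/mol; what is counted is what the change of the kind of energy does to a pair's gap, not the error of the harmonic treatment.

The gap of this pair moves by 0.2 kcal/mol, which lies within the 0.7 kcal/mol that covers eight cases of ten; the order of the two is too close to call in electronic energy and called in free energy, with the acetoxymethyl member the lower.

How often such an estimate holds was counted on some computed cases of the class; for further cases it may hold less often.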